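Notes to self on this one. Start at the reactant end of the path, where no bond has started to change and the two molecules are still whole: the carbonyl oxide `[CH2:3]=[O+:6][O-:7]` and the ring alkene `CC(=O)O[C:8]1=[CH:2]CCC1`. The reaction as drawn is `[CH2:3]=[O+:6][O-:7].CC(=O)O[C:8]1=[CH:2]CCC1>>CC(=O)O[C@:8]12CCC[C@H:2]1[CH2:3][O:6][O:7]2`. As drawn, from left to right, this step is a 1,3-dipolar cycloaddition of a carbonyl oxide to an alkene. The group on the reacting carbon of the ring sits under the dipole's middle atom, and the ring that holds the reacting double bond points away from that atom.

Now atom by atom, reading the drawing. The dipole has three heavy atoms in a row. C3 is a methylene end with two hydrogens, O6 is the middle atom with the formal plus charge, and O7 is the terminal oxygen with the formal minus charge. C3 and O6 are drawn doubly bonded. The other partner is a cyclopentene, a ring of five carbons, and it carries an acetate ester through the ester's single-bonded oxygen. Its double bond joins C8 and C2, and those two ends differ. C8 holds the acetoxy group and a ring methylene, and has no hydrogen. C2 holds one hydrogen and a ring methylene.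

Two bonds form. C3-C2 forms, joining the methylene end to the alkene carbon with the hydrogen. O7-C8 forms, joining the terminal oxygen to the carbon with the acetoxy group. C3-O6 drops to a single bond, and C2-C8 drops to a single bond. No bond breaks as drawn.

The product `CC(=O)O[C@:8]12CCC[C@H:2]1[CH2:3][O:6][O:7]2` is a neutral bicycle with no formal charges left. The new ring runs C3, O6, O7, C8, C2 and back to C3, and it shares the C2-C8 bond with the old carbocycle. O6 and O7 stay joined, so the product keeps an oxygen-oxygen link inside that ring. C3 is now a methylene between C2 and O6. C8 carries the acetoxy oxygen, O7, C2 and its ring methylene. C2 carries C3, C8, its ring methylene and its one hydrogen. Both C8 and C2 are drawn as stereocentres in the product. The acetoxy group itself comes through unchanged, still on C8.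

Energies are electronic, at B3LYP-D3(BJ)/def2-SVP in the gas phase, counted from the complex of the two partners; how far a bond has come means the share made of its change in Wiberg bond order between the path's two ends. The step has a barrier of 1.1 kcal/mol and a reaction energy of -62.9 kcal/mol. The saddle point has C3-C2 at 2.39 Å (bond order 0.22) and O7-C8 at 2.55 Å (bond order 0.12). The 105 steps of its class, computed alike, have a median of 21% for how far the two forming bonds have come at the saddle point, and eight of ten lie between 18% and 28%; here it is 15% on the mean: this step lies under the lower end of that span. Up to a reaction energy of -52.4 kcal/mol, their median, these steps make up the more downhill half, with saddle points at a median of 20%; the other half at 25%: in this class the bonds have come less far at the saddle points of the more downhill steps; this step is of the more downhill half. Three classes, computed alike and ordered by their median reaction energies, each with that median and, behind it, the median of how far the bonds have come at its saddle points: this step's own class, 105 steps: -52.4 kcal/mol, 21%; 507 steps of the kind a 1,3-dipolar cycloaddition of an azide to an alkene: -20.3 kcal/mol, 35%; 167 steps of the kind a [2+2] cycloreversion of a beta-lactone to a ketene and a carbonyl compound: +25.3 kcal/mol, 62%. Eight of ten or more of the steps of this step's class keep within 7 points of its median; allow for as much on a next step of the class; less far the more downhill that next step is.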